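The bonds to be made and broken are read from the labelled reaction `FC(F)[C:8]#[N+:3][S-:7].c1coc([C:2]2=[CH:6]CCC2)n1>>FC(F)[C:8]1=[N:3][S:7][C@H:6]2CCC[C@@:2]12c1ncco1`. The step drawn here, read from left to right, is a 1,3-dipolar cycloaddition of a nitrile sulfide to an alkene. Two bonds form, C8-C2 and S7-C6, and no bond breaks outright; what gives way are two multiple bonds. C8-N3, drawn as a triple bond, is a double bond in the product, and C2-C6 drops to a single bond. The nitrile sulfide `FC(F)[C:8]#[N+:3][S-:7]` is a chain of three reacting atoms, C8, N3 and S7 in a row, with a formal positive charge on N3 and a formal negative charge on S7. Beyond the chain, C8 bears a difluoromethyl group, and S7 bears nothing further. The alkene `[CH:6]1=[C:2](c2ncco2)CCC1` is a cyclopentene whose double bond is C2-C6. C2 bears an oxazole ring, joined through the carbon that lies between the ring oxygen and the ring nitrogen, and its remaining bond goes to a methylene group of the five-membered carbocycle. C6 bears one hydrogen and a methylene group of that ring. The ends of the chain meet the alkene carbons in one orientation: C8 bonds to the substituted carbon C2, and S7 to C6, the carbon with the hydrogen. New in the product, `FC(F)[C:8]1=[N:3][S:7][C@H:6]2CCC[C@@:2]12c1ncco1`, is a five-membered ring of C8, N3, S7, C6 and C2, fused to the carbocycle along C2-C6 and free of formal charges. C2 is now a quaternary stereocentre carrying the oxazole ring, and C6 a stereocentre that keeps its hydrogen and bears sulfur. Barriers from the complex of the two partners, in electronic energy, in the gas phase, on geometries optimised at B3LYP-D3(BJ)/def2-SVP. A complex of the two molecules lies 12.4 kcal/mol below them at B3LYP-D3(BJ)/def2-SVP, and the saddle point 0.9 kcal/mol below them: counted from the separated molecules the barrier would be negative, so the barriers here count from the complex. The depth of the complex is no sharp number here: in a double-zeta basis close partners borrow each other's basis functions, and that lowers both the complex and the transition state by a few kcal/mol against the separated molecules. +1.0 kcal/mol: by so much this step's barrier moves from B3LYP-D3(BJ)/def2-SVP, 11.5 kcal/mol, to B3LYP-D3(BJ)/def2-TZVP, 12.5 kcal/mol. Of its class 667 steps are computed alike: for them that move has a median of +0.7 kcal/mol, and eight of ten lie between +0.1 kcal/mol and +1.1 kcal/mol: this step lies inside that span. What to allow for on a next step of this class computed alike: 0.6 kcal/mol around the barrier at B3LYP-D3(BJ)/def2-SVP with the class's median added, as in eight of ten or more of these steps. For this step the sum is 12.2 kcal/mol and the barrier at B3LYP-D3(BJ)/def2-TZVP 12.5 kcal/mol: 0.3 kcal/mol apart, within the allowance; without the median added the miss is 1.0 kcal/mol; this step is itself among the 667 steps counted.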